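The 2-fluorophenyl member is drawn as `C[C@H:6]1[CH:4]=[C:7](c2ccccc2F)[CH2:3][S:8]1(=O)=O>>C/[CH:6]=[CH:4]/[C:7](c1ccccc1F)=[CH2:3].O=[S:8]=O`, and the trimethylsiloxy member as `C[Si](C)(C)O[C:7]1=[CH:4][C@@H:6](C)[S:8](=O)(=O)[CH2:3]1>>C[Si](C)(C)O[C:7](/[CH:4]=[CH:6]/C)=[CH2:3].O=[S:8]=O`.

Taken from left to right as drawn, each of the two reactions is a cheletropic loss of sulfur dioxide from a 3-sulfolene to a diene.

Both the 2-fluorophenyl member and the trimethylsiloxy member start from one molecule built on a five-membered ring of S8, C3, C7, C4 and C6. In that ring, S8 carries two oxygen atoms, C6 carries a methyl group, and C4 and C7 share a double bond. The right-hand side of each reaction holds two separate molecules: sulfur dioxide, made up of S8 and its two oxygen atoms, and an open chain that runs C3, C7, C4, C6. The changes in the bonds are common to both members. The C6-S8 and C3-S8 bonds break, which removes S8 from the ring and leaves the carbon atoms as an open chain. C6-C4 rises to a double bond, C7-C3 rises to a double bond, and C4-C7 drops to a single bond.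

The group changed from one member to the other stands on C7, an atom whose bonds to C3 and C4 both change, and it stands there on both sides of the reaction. In the 2-fluorophenyl member, C7 bears a benzene ring through one of its carbon atoms, with the fluorine on the neighbouring ring carbon. In the trimethylsiloxy member, C7 bears an oxygen atom, which links it to a silicon atom with three methyl groups.

Reaction energies are ranked with their signs, the more negative being the lower, and not ranked at 1.0 kcal/mol or less apart; for both members the reaction energy is taken between the separate, relaxed molecules of the two sides, right-hand side less left-hand side; reactants and products keep the structures optimised at B3LYP-D3(BJ)/def2-SVP, at whichever level their energy is computed; what is compared throughout is the electronic reaction energy in the gas phase.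

The 2-fluorophenyl member's reaction energy at B3LYP-D3(BJ)/def2-SVP amounts to 10.3 kcal/mol, the trimethylsiloxy member's to 8.6 kcal/mol, so that the trimethylsiloxy member lies 1.7 kcal/mol lower.

For the reaction energy at ωB97M-V/def2-TZVP the calculation returns 18.3 kcal/mol for the 2-fluorophenyl member and 16.6 kcal/mol for the trimethylsiloxy member; the trimethylsiloxy member's reaction energy is the lower of the two, by 1.7 kcal/mol.

The difference, the trimethylsiloxy member's reaction energy less the 2-fluorophenyl member's, is what a formal exchange would cost or give: the trimethylsiloxy member's reaction forwards together with the 2-fluorophenyl member's backwards.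

On going from B3LYP-D3(BJ)/def2-SVP to ωB97M-V/def2-TZVP the reaction energy of the 2-fluorophenyl member shifts by +8.0 kcal/mol, the one of the trimethylsiloxy member by +8.0 kcal/mol: the difference stays at -1.7 kcal/mol, the same to the tenth.

For this class the count runs over 438 pairs, which draw on 294 reactions: a reaction energy shifts by 9.0 kcal/mol in the median, a difference by 0.7 kcal/mol (sizes only); eight in ten differences change by 1.4 kcal/mol at most; 330 pairs can be ranked at B3LYP-D3(BJ)/def2-SVP, and at ωB97M-V/def2-TZVP the ranking is unchanged in 295, reversed in none and lost, as too close, in 35; this pair is one of the pairs counted for the class.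

In the case of one more pair from this class, the difference at B3LYP-D3(BJ)/def2-SVP is kept as the estimate at ωB97M-V/def2-TZVP, with 1.4 kcal/mol either way covering eight cases out of ten; the ranking is kept in 295 of 330 ranked pairs; a difference changes by 0.7 kcal/mol in the median, a reaction energy on its own shifts by 9.0 kcal/mol: at least twice as much; whether either level is right in itself, these counts do not say.

In this pair the difference is the same to the tenth at both settings, within the rule's 1.4 kcal/mol; the trimethylsiloxy member stays the lower member, at B3LYP-D3(BJ)/def2-SVP and at ωB97M-V/def2-TZVP.

How often such an estimate holds was counted on some computed cases of the class; for further cases it may hold less often.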